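Right, one step, and I write it down before anything else: `c1(Oc2[c:1](cc3c(c2)nc(OC(N)=O)n3C)[Cl:3])c2ccccc2ccc1.c1cccc[c:9]1[O-:6]>>O=C(N)Oc1nc2cc([c:1]([O:6][c:9]3ccccc3)cc2n1C)Oc1c2c(cccc2)ccc1.[Cl-:3]`

What sits where? The substrate has a six-membered carbon ring fused to a five-membered ring with two nitrogens. One of those nitrogens carries a methyl group. The carbon between the two nitrogens carries a carbamate group through oxygen. C1 lies in the carbon ring and bears Cl3. One ring neighbour of C1 carries the naphthyloxy group through oxygen. The other ring neighbour carries a hydrogen. The phenoxide has its negative charge on O6, and O6 sits on C9. Comparing the two sides, I see that C1-O6 forms and C1-Cl3 breaks.

In kind, the step is an attack of an anion at a halogen-bearing aromatic carbon.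

How high is the saddle point? Which energy do I quote for it? And what do I count from? I fix my terms now: counting starts at the isolated molecules, with gas-phase electronic energy, if nothing else is said. Both energies and geometries were obtained with OrbMol v2, which is a neural network potential.

I take the bare electronic energy. The saddle point has a 9.4 kcal/mol barrier in electronic energy above the separated molecules. The path was traced from a single initial conformer.

Now I move to free energy. The treatment of low modes after Grimme gives each vibration an entropy between that of a harmonic oscillator and that of a free rotor, closer to the rotor the softer the vibration, while zero-point energy and enthalpy stay harmonic. In free energy (Grimme's treatment of low modes, at 298 K and 1 atm), the barrier counted from the isolated molecules stands 13.9 kcal/mol higher than in electronic energy. I note that as a 23.3 kcal/mol barrier in free energy above the separated molecules.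

Next comes the zero. Do I count from the separate molecules, or from the two partners bound as a pair? The electronic barrier is 20.8 kcal/mol higher from the complex of both partners than from the isolated molecules. I write that one down as a 30.2 kcal/mol barrier in electronic energy above the two partners' complex. For free energy I note a 30.4 kcal/mol barrier in free energy above the two partners' complex.

Where does the step lead? The product side holds the aryl ether and chloride.

The step shows a reaction energy that comes to -21.4 kcal/mol in electronic energy from one end of the path to the other, with the products still together as one complex (a count from the complex of the reactants, not from the isolated molecules). The potential was fitted to ωB97M-V with def2-TZVPD. The energy of the saddle point was lowered by three tenths of a kcal/mol, to match DFT on like steps.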